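Three bonds change as drawn in `FC(F)(F)c1cccc[n:9]1.C[C@:8]1(C(F)(F)F)[O:3][O:6]1>>FC(F)(F)c1cccc[n+:9]1[O-:3].C[C:8](C(F)(F)F)=[O:6]`: N9-O3 forms, O3-O6 breaks and O3-C8 breaks. As drawn, from left to right, this step is an oxidation of a pyridine at nitrogen to its N-oxide by a dioxirane.

Read the partners one at a time. The molecule `FC(F)(F)c1cccc[n:9]1` is a six-membered ring holding one nitrogen atom, with a trifluoromethyl group on the carbon next to that nitrogen. The dioxirane `C[C:8]1(C(F)(F)F)[O:3][O:6]1` is a three-membered ring of one carbon and two oxygen atoms, and its carbon carries a methyl group and a trifluoromethyl group. O3 leaves that ring for N9, and in `[O-:3][n+:9]1ccccc1C(F)(F)F` N9 bears a formal positive charge and O3 a formal negative one. O6 stays on C8, and O6-C8 rises to a double bond in `CC(=O)C(F)(F)F`.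

What must be pinned down here before any figure for this step can be trusted? How high is the saddle point between these two ends? From which starting point is that height counted? Does the figure stay put when the method for the energy is exchanged? And where does the step end?

The convention comes first: unless the sentence names something else, read every energy as electronic energy at ωB97M-V/def2-TZVP on geometries from B3LYP-D3(BJ)/def2-SVP in the gas phase and every barrier as measured from the separated molecules. For this step the calculation finds a barrier that comes to 19.6 kcal/mol above the separated molecules, in electronic energy at ωB97M-V/def2-TZVP//B3LYP-D3(BJ)/def2-SVP in the gas phase.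

A sceptic asks next about the zero. The two molecules can also meet in a complex, a minimum at the reactant end of the path, and that minimum offers a starting point of its own. The same saddle point then stands behind a barrier that comes to 25.4 kcal/mol above the complex of the two partners, in electronic energy at ωB97M-V/def2-TZVP//B3LYP-D3(BJ)/def2-SVP in the gas phase. So there is one saddle point and there are two zeros. How far apart do those zeros lie? Counted from the complex of the two partners the barrier in electronic energy at B3LYP-D3(BJ)/def2-SVP in the gas phase is 9.3 kcal/mol higher than counted from the separated molecules. One caution: in a basis of this size each partner borrows the other's basis functions once the two are close, which lowers the complex and the transition state by a few kcal/mol against the separated molecules (basis-set superposition).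

Now keep the geometries and exchange only the method for the energy: what comes out each time? The barrier in electronic energy above the separated molecules in the gas phase, always with the saddle point and the minima on both sides as optimised at B3LYP-D3(BJ)/def2-SVP, comes to 7.8 kcal/mol at B3LYP-D3(BJ)/def2-SVP, 19.0 kcal/mol at M06-2X/6-311+G(d,p), 20.3 kcal/mol at M06-2X/6-31G(d), 15.6 kcal/mol at ωB97X-D/6-311+G(d,p) and 19.6 kcal/mol at ωB97M-V/def2-TZVP. And how large is each shift against the level that supplied the geometries? Going from B3LYP-D3(BJ)/def2-SVP to M06-2X/6-311+G(d,p)//B3LYP-D3(BJ)/def2-SVP, in electronic energy in the gas phase, raises the barrier, counted from the separated molecules, by 11.2 kcal/mol. Likewise, going from B3LYP-D3(BJ)/def2-SVP to M06-2X/6-31G(d)//B3LYP-D3(BJ)/def2-SVP, in electronic energy in the gas phase, raises the barrier, counted from the separated molecules, by 12.5 kcal/mol. And going from B3LYP-D3(BJ)/def2-SVP to ωB97X-D/6-311+G(d,p)//B3LYP-D3(BJ)/def2-SVP, in electronic energy in the gas phase, raises the barrier, counted from the separated molecules, by 7.8 kcal/mol.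

One question remains open: where does the step lead once the saddle point is passed? The step carries a -26.6 kcal/mol reaction energy between the minima at the two ends of the path, in electronic energy at ωB97M-V/def2-TZVP//B3LYP-D3(BJ)/def2-SVP in the gas phase. The calculation also finds a -33.2 kcal/mol reaction energy between the minima at the two ends of the path, in electronic energy at B3LYP-D3(BJ)/def2-SVP in the gas phase.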